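At what point between its two ends does the saddle point of the step `CO[C:7](=[CH2:5])[N-:8][N+:2]#[C:1]c1ccc(C(F)(F)F)cc1>>CO[C:7]1=[N:8][N:2]=[C:1](c2ccc(C(F)(F)F)cc2)[CH2:5]1` lie, and how high does it stand?

The step drawn here, read from left to right, is a 1,5-electrocyclisation of an N-vinyl nitrile imine.

The answer starts from the drawing. The reactant is an open chain. Its methylene end, C5, is double-bonded to C7. C7 carries a methoxy group and is joined to N8, which bears the formal negative charge. N8 is joined to N2, which bears the formal positive charge and is triple-bonded to C1. C1 carries a phenyl ring with a trifluoromethyl group in the para position. The product holds a five-membered ring. C1-C5 forms between the two ends of the chain, and no bond breaks as drawn. The drawn bonds inside the chain shift: C7-C5 drops to a single bond, N8-C7 rises to a double bond, and C1-N2 drops to a double bond.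

Three questions stay open. How long is the new contact at the saddle point? How far has its bond order come, and where do the bonds inside the chain stand? Does charge move at the two ends of the chain on the way there?

The saddle point has a single imaginary frequency of 366i cm-1. The optimised structure shows C1-C5 at 2.50 Å at the transition state, against C1-C5 at 1.51 Å at the product end of the path.

Bond orders are Wiberg bond orders in the IAO basis and charges are IAO charges, at B3LYP-D3(BJ)/def2-SVP. The new bond appears as C1-C5 with a bond order of 0.29 at the transition state, and C1-C5 has made 24% of its change in bond order. The bonds inside the chain show C7-C5 with a bond order of 1.49, N8-C7 with a bond order of 1.23 and C1-N2 with a bond order of 2.01. The methylene end C5 has -0.44 e on C5 at the reactant end of the path, beside -0.43 e on C5 at the transition state. Its partner C1 has 0.06 e on C1 at the reactant end of the path, beside 0.05 e on C1 at the transition state.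

The transition state is early, and along the path the bonds change in one stage.

How high, then, is the saddle point? The level is ωB97M-V/def2-TZVP//B3LYP-D3(BJ)/def2-SVP in the gas phase, the energies are given in electronic energy and a barrier is counted from the reactant at its lowest located minimum, unless something else is named. The calculation gives a barrier of 10.8 kcal/mol in electronic energy above the reactant at its lowest located minimum at ωB97M-V/def2-TZVP//B3LYP-D3(BJ)/def2-SVP in the gas phase. Does the surrounding medium move that height? At B3LYP-D3(BJ)/def2-SVP, in electronic energy, the SMD (solvation model based on density) continuum model of acetonitrile in place of the gas phase raises the barrier, counted from the reactant at its lowest located minimum, by 1.1 kcal/mol. Where does the step end? The ring closure ends with a -57.9 kcal/mol reaction energy in electronic energy between the reactant and the product, each at its lowest located minimum at ωB97M-V/def2-TZVP//B3LYP-D3(BJ)/def2-SVP in the gas phase.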